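On seeing `c1ccc([C:5]2=[CH:8][CH2:1]S[CH2:7]2)nc1>>c1ccc(-[c:5]2[cH:8][cH:1]s[cH:7]2)nc1.[H][H]`, the forecaster pictured a ring that would give up two hydrogens in a single move. As drawn, from left to right, this step is a loss of dihydrogen from a five-membered ring (a 1,4-elimination across the ring).

What can be read off the drawing before anything is computed? The ring holds sulfur and four carbons. C1 and C7 flank the sulfur, and each carries a hydrogen that leaves, H1 on C1 and H7 on C7. C5 and C8 share the ring's double bond, and C5 bears the pyridine ring. The bonds C1-H1 and H7-C7 break, and H7-H1 forms.

What has to be paid for this move? The forecaster reasoned that two strong carbon-hydrogen bonds would have to stretch a long way before the new bond paid anything back. It argued that the geometry would force the two hydrogens toward each other. The forecaster expected the pyridine ring to help the growing delocalised system only slightly, and it expected the sulfur lone pair to assist as the carbon-hydrogen bonds lengthened. Neither effect should change the order of magnitude of the cost, and the forecaster concluded that the step would remain costly.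

And the saddle point? The forecaster pictured the carbon-hydrogen bonds as strongly stretched there. It expected the H7-H1 distance to have closed by then, yet to be still somewhat wider than its final value. The forecaster reasoned that the new bond would be well formed while the old ones would not yet be fully broken, and it judged the transition state to be central.

What has to be known first is how far the atoms move. In the calculation, C1-H1 starts from a C1-H1 distance of 1.10 Å at the reactant end of the path, and the saddle point has a C1-H1 distance of 1.55 Å at the transition state. The forecast of 1.48 Å for C1-H1 is 0.07 Å shorter than the calculated value and counts as a hit.

What of the other breaking bond? H7-C7 goes from an H7-C7 distance of 1.10 Å at the reactant end of the path to an H7-C7 distance of 1.53 Å at the transition state. Set side by side, H7-C7 at the transition state, 1.53 Å, and C1-H1, 1.55 Å, are about the same.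

Now the bond that forms. The departing hydrogen molecule ends with an H7-H1 distance of 0.76 Å at the product end of the path, and the saddle point has an H7-H1 distance of 1.03 Å at the transition state. The forecast of 0.98 Å for H7-H1 is 0.05 Å shorter than the calculated value and counts as a hit.

How far has each bond come? For that question, bond orders are Wiberg bond orders in the IAO basis and charges are IAO charges. For the two breaking bonds, the bond order of H7-C7 at the transition state, 0.46, and that of C1-H1, 0.44, are about the same. The forming bond shows a bond order of 0.44 for H7-H1 at the transition state. Around the ring, the optimised saddle point carries a bond order of 1.23 for C7-C5, a bond order of 1.29 for C8-C1 and a bond order of 1.54 for C5-C8.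

What happens to the charge on the leaving atoms? H7 goes from 0.15 e on H7 at the reactant end of the path to 0.01 e on H7 at the transition state. H1 goes from 0.14 e on H1 at the reactant end of the path to 0.01 e on H1 at the transition state.

Where, then, does the saddle point stand on the way from one end to the other? H7-H1 stands at 45% of its change in bond order. H7-C7 stands at 51% of its change in bond order. C1-H1 stands at 53% of its change in bond order. C1-H1 and H7-C7 are about equally far along at the transition state, and along the path C1-H1 and H7-C7 change together. The path runs in one stage. On average the three forming and breaking bonds stand at 50% of their change in bond order at the transition state. The blind forecast that the transition state would be central holds: the saddle point is central.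

Now the height of the climb, and what it is measured against: here the level is B3LYP-D3(BJ)/def2-SVP in the gas phase, energies are told in electronic energy and a barrier is measured from the minimum at the reactant end of the path, save where something else is named. What separates the two ends? The calculation assigns the step a reaction energy of 14.4 kcal/mol in electronic energy between the minima at the two ends of the path at B3LYP-D3(BJ)/def2-SVP in the gas phase.

Does a surrounding medium shift the climb? The barrier, counted from the reactant at its lowest located minimum, moves by 0.9 kcal/mol on the way from the gas phase into the SMD (solvation model based on density) continuum model of acetonitrile, at B3LYP-D3(BJ)/def2-SVP, in electronic energy: the two values count as about the same. For the other solvent, the barrier, counted from the reactant at its lowest located minimum, moves by 0.8 kcal/mol on the way from the gas phase into the SMD (solvation model based on density) continuum model of toluene, at B3LYP-D3(BJ)/def2-SVP, in electronic energy: the two values count as about the same.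

How much does the height depend on the method? One check gives a barrier of 65.1 kcal/mol in electronic energy above the minimum at the reactant end of the path at M06-2X/6-311+G(d,p)//B3LYP-D3(BJ)/def2-SVP in the gas phase. A second check gives a barrier of 63.8 kcal/mol in electronic energy above the minimum at the reactant end of the path at M06-2X/def2-TZVP//B3LYP-D3(BJ)/def2-SVP in the gas phase. A third gives a barrier of 62.7 kcal/mol in electronic energy above the minimum at the reactant end of the path at ωB97M-V/def2-TZVP//B3LYP-D3(BJ)/def2-SVP in the gas phase. The reference value is a barrier of 59.8 kcal/mol in electronic energy above the minimum at the reactant end of the path at B3LYP-D3(BJ)/def2-SVP in the gas phase. The blind forecast of 47.0 kcal/mol for the barrier in electronic energy above the minimum at the reactant end of the path at B3LYP-D3(BJ)/def2-SVP in the gas phase lies 12.8 kcal/mol under the calculated value.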